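`CC(=O)[CH:6]=[N+:2]=[N-:7].C[C:3](C)=[CH2:4]`

All four diazo compounds present the same reacting end: C6 bears one hydrogen and one varied group, and it is joined to N2, which is joined in turn to the terminal N7. The acetyl member starts from `CC(=O)C=[N+]=[N-]`, the methyl member from `CC=[N+]=[N-]`, the ethyl member from `CCC=[N+]=[N-]` and the methoxycarbonyl member from `COC(=O)C=[N+]=[N-]`. The partner throughout is `[CH2:4]=[C:3](C)C`, whose C3 carries two methyl groups and whose C4 is a methylene end. The acetyl case stands for the common step: `CC(=O)[CH:6]=[N+:2]=[N-:7].C[C:3](C)=[CH2:4]>>CC(=O)[C@@H:6]1[N:2]=[N:7][C:3](C)(C)[CH2:4]1`. Two bonds form, C6-C4 and N7-C3, and the reacting atoms make up a ring of five atoms at the transition state. In the same step, C6-N2 drops to a single bond and C4-C3 drops to a single bond. The acetyl product is `CC(=O)[C@H:6]1[CH2:4][C:3](C)(C)[N:7]=[N:2]1`, in which the two methyl groups stand on the ring carbon C3 next to N7, while the acetyl group stands on the ring carbon C6 next to N2. The methylene carbon C4 lies between these two ring carbons.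

The varied group therefore sits directly on a reacting atom, and as drawn the members fall into two pairs. In the acetyl and methoxycarbonyl members, C6 is bonded to a carbonyl carbon; that carbonyl carries a methyl group in the first and a methoxy oxygen in the second. In the methyl and ethyl members, C6 is bonded to a saturated carbon, and the two differ by one carbon in the chain.

What might these differences do to the barrier? The forecaster reasoned that the two methyl groups on C3 would push electron density into the double bond and raise its filled orbital. It reasoned that a diazo compound with a low-lying empty orbital would therefore find a good partner in this alkene. The forecaster expected that the acetyl and methoxycarbonyl groups would pull that empty orbital down. The forecaster judged that the ketone would be the stronger acceptor, since the alkoxy oxygen of the ester would donate back into its carbonyl. The acetyl barrier should therefore lie below the methoxycarbonyl barrier. The forecaster expected that methyl and ethyl would raise the filled orbital of the diazo compound and worsen the mismatch with the alkene. Both of their barriers should therefore lie above those of the carbonyl pair. The forecaster judged that ethyl would donate slightly more than methyl, and that its barrier should lie marginally above the methyl barrier.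

The energies now come in. For all that follows, unless something else is named, an energy here is an electronic energy at ωB97M-V/def2-TZVP on geometries from B3LYP-D3(BJ)/def2-SVP in the gas phase, and a barrier is counted from the separated molecules. The blind forecast that the barriers would rise in the order the acetyl member, the methoxycarbonyl member, the methyl member and the ethyl member does not hold: in rising order of the barrier in electronic energy above the separated molecules at ωB97M-V/def2-TZVP//B3LYP-D3(BJ)/def2-SVP in the gas phase: the ethyl member, 15.6 kcal/mol, and the methyl member, 15.8 kcal/mol, about the same; the acetyl member, 20.2 kcal/mol, and the methoxycarbonyl member, 20.5 kcal/mol, about the same. The calculation finds a range of 4.9 kcal/mol between the lowest and the highest value of the barrier in electronic energy above the separated molecules at ωB97M-V/def2-TZVP//B3LYP-D3(BJ)/def2-SVP in the gas phase in the series.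

Turning to the overall step, in rising order of the reaction energy in electronic energy between the separate, relaxed molecules of the two sides at ωB97M-V/def2-TZVP//B3LYP-D3(BJ)/def2-SVP in the gas phase: the ethyl member, -42.6 kcal/mol, and the methyl member, -42.5 kcal/mol, about the same; the methoxycarbonyl member, -34.3 kcal/mol, and the acetyl member, -34.2 kcal/mol, about the same. Does the reaction energy go along with the barrier here?

Among the four members, in every pair that differs in both, the lower barrier in electronic energy above the separated molecules at ωB97M-V/def2-TZVP//B3LYP-D3(BJ)/def2-SVP in the gas phase goes with the lower reaction energy between the separate, relaxed molecules of the two sides.

The atoms of the diazo end come next. Here by bond order is meant the Wiberg bond order in the IAO basis, by charge the IAO charge, at B3LYP-D3(BJ)/def2-SVP. For C6 itself, in rising order of the charge on C6 at the transition state: the methoxycarbonyl member, -0.17 e, and the acetyl member, -0.16 e, about the same; the ethyl member, -0.12 e, and the methyl member, -0.12 e, about the same. Does the charge on C6 go along with the barrier?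

Among the four members, in every pair that differs in both, the lower barrier in electronic energy above the separated molecules at ωB97M-V/def2-TZVP//B3LYP-D3(BJ)/def2-SVP in the gas phase goes with the less negative charge on C6 at the transition state.

The terminal nitrogen is the next atom to examine. In rising order of the charge on N7 at the transition state: the ethyl member, -0.13 e, and the methyl member, -0.13 e, about the same; the acetyl member, -0.09 e, and the methoxycarbonyl member, -0.08 e, about the same. Does the charge on N7 go along with the barrier as well?

Among the four members, in every pair that differs in both, the lower barrier in electronic energy above the separated molecules at ωB97M-V/def2-TZVP//B3LYP-D3(BJ)/def2-SVP in the gas phase goes with the more negative charge on N7 at the transition state.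

The alkene carbons are the remaining reacting atoms. The acetyl member shows a charge of -0.30 e on C4 at the transition state of the acetyl member and a charge of 0.03 e on C3. The methyl member shows a charge of -0.31 e on C4 at the transition state of the methyl member and a charge of 0.02 e on C3.

How far have the two new bonds come? The transition state is early in all four members. In the acetyl member, C6-C4 stands at 37% of its change in bond order at the transition state of the acetyl member, and N7-C3 stands at 33% of its change in bond order. C6-C4 and N7-C3 are about equally far along at the transition state of the acetyl member. In the methoxycarbonyl member, C6-C4 stands at 36% of its change in bond order at the transition state of the methoxycarbonyl member, and N7-C3 stands at 33% of its change in bond order. Put in words of the calculation, at the transition state of the methoxycarbonyl member, C6-C4 and N7-C3 are about equally far along. For the methyl member, C6-C4 stands at 34% of its change in bond order at the transition state of the methyl member, and N7-C3 stands at 28% of its change in bond order. For the ethyl member, C6-C4 stands at 34% of its change in bond order at the transition state of the ethyl member, and N7-C3 stands at 27% of its change in bond order.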